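Student: here is the step, `Cc1cc(ccc1)COc1cccc2c1c(nc(n2)NC(c1ccc(-[c:2]2[n:8][n:1][c:11]([n:3][n:6]2)C)cc1)=O)N.[CH2:4]=[CH:7]OC>>c1(ccc(cc1)[C@@:2]12[N:6]=[N:3][C@@:11]([N:1]=[N:8]1)([C@@H:7]([CH2:4]2)OC)C)C(=O)Nc1nc(N)c2c(OCc3cc(ccc3)C)cccc2n1`; which bonds change, what does the transition state look like, and what is the barrier?

The forecaster thought the electron-poor tetrazine ring would react through C2 and C11 with the electron-rich methyl vinyl ether. As drawn, the step is a cycloaddition of an alkene to a tetrazine, as far as the bicycle that still holds nitrogen. The forecaster was shown the drawings, the changing bonds, the method and what was asked, but no number.

Read the drawing with me before we go on. The six-membered ring of the substrate carries the aryl group on C2 and a methyl group on C11. In the methyl vinyl ether, C7 bears the methoxy group and C4 is the methylene end. Two bonds form, C2-C4 and C11-C7, and the product keeps all four ring nitrogens.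

Now back to the reasoning. The forecaster reasoned that the methoxy group would push electron density onto C4. The forecaster concluded that this would make C4 the nucleophilic end of the alkene, and that C2-C4 should therefore form ahead of C11-C7. The forecaster expected C7 to develop some oxocarbenium character. The forecaster thought the methyl group on C11 and the methoxy group on C7 would interfere with each other, which should hold C11-C7 back further. The forecaster pictured a transition state with C2-C4 shorter than C11-C7.

For the energy, the forecaster judged that the tetrazine should have a low-lying acceptor orbital, but that its methyl and aryl groups would keep it from the most reactive of its kind. The forecaster thought the barrier would benefit from the donor effect of the methoxy group and from dispersion contact between the partners. The forecaster assumed that no entropy penalty would count in a gas-phase electronic energy.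

Now let us turn to the calculation. The geometries and energies were computed with the neural network potential OrbMol v2. The potential aims to copy ωB97M-V with def2-TZVPD. A small network taught on related steps at the potential's target DFT level corrected both geometries and energies. Counting starts at the separated molecules, with gas-phase electronic energy.

How long are the two new carbon-carbon contacts at the transition state? The computed structure has C2-C4 measuring 2.00 Å at the transition state. The guess of 2.08 Å for C2-C4 lay 0.08 Å too long. The other contact stands at C11-C7 at 2.19 Å at the transition state. The forecast of 2.50 Å for C11-C7 ended up 0.31 Å too long.

Lengths tell only part of the story, so look at the bonds of the drawn product as well. There, N6-N3 and N1-N8 are drawn as double bonds, while C2-N6, C2-N8, N3-C11, C11-N1 and C4-C7 are drawn as single bonds. The charges and the Wiberg bond orders are those of GFN2-xTB. The two forming bonds show C2-C4 with a bond order of 0.41 in the transition structure and C11-C7 with a bond order of 0.26. Around C2 the ring has C2-N6 with a bond order of 1.19 and C2-N8 with a bond order of 1.17. Around C11 the ring has N3-C11 with a bond order of 1.24 and C11-N1 with a bond order of 1.24. Between the nitrogens we find N6-N3 with a bond order of 1.54 and N1-N8 with a bond order of 1.56. The alkene contributes C4-C7 with a bond order of 1.43.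

What about charge between the two molecules? The substrate has taken up electron density at the transition state, and the methyl vinyl ether has given up electron density at the transition state.

For comparison with the contacts above, the bicycle has C2-C4 at 1.55 Å in the path's last minimum and C11-C7 at 1.56 Å at the path's product end.

Now the energies. The step as a whole has an energy of reaction of -16.8 kcal/mol between the separated, relaxed molecules of the two sides. That leaves the last part of your question, how high. The computation returns a barrier that comes to 15.3 kcal/mol. The blind guess of 11.0 kcal/mol for the barrier lay 4.3 kcal/mol too low. The path started from one starting conformer.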